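`CCC[C:9]1=[C:3](OC)[CH2:4][N:7]=[N:1][CH2:5]1>>CCC[C:9]([C:3](OC)=[CH2:4])=[CH2:5].[N:7]#[N:1]`

`CCC(=O)[C:9]1=[C:3](OC)[CH2:4][N:7]=[N:1][CH2:5]1>>CCC(=O)[C:9]([C:3](OC)=[CH2:4])=[CH2:5].[N:7]#[N:1]`

The pair shown is made of two reactions of a single class: each time, from left to right as drawn, a retro-Diels-Alder loss of dinitrogen from a 3,6-dihydropyridazine to a diene.

The single change between the two structures is the group on C9: the propyl member carries a propyl group there, the propanoyl member a propanoyl group, whose carbonyl carbon is the atom bonded to C9. Each left-hand side is one molecule, a six-membered ring with two neighbouring nitrogen atoms. The ring runs C9, C3, C4, N7, N1, C5 and back to C9, with double bonds at C3-C9 and N1-N7. Each right-hand side is two molecules: dinitrogen and an open-chain diene. The same bonds change in the two reactions. C4-N7 and C5-N1 are gone, and the ring is open. C4-C3 and C9-C5 are single on the left and rise to double bonds on the right. C3-C9 drops to a single bond, which joins the two double bonds of the diene. N1-N7, double on the left, is the triple bond of dinitrogen on the right. On each side the changed group stands on C9 itself, an atom whose bonds change: C9 is an end of C3-C9 and of C9-C5. C5, the neighbour of C9, is an end of C5-N1.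

Right-hand side less left-hand side, taken between the separate, relaxed molecules of the two sides: that is either member's reaction energy; which member has the lower, that is the more negative, reaction energy is said only for differences above 1.0 kcal/mol; the four reaction energies are electronic energies, computed for the gas phase; the same structures, those optimised at B3LYP-D3(BJ)/def2-SVP, are used at both levels.

The propyl member's reaction energy at M06-2X/def2-TZVP amounts to -41.0 kcal/mol, the propanoyl member's to -36.6 kcal/mol: a difference of 4.4 kcal/mol, and the propyl member lies lower.

Taken at ωB97M-V/def2-TZVP, the reaction energy is -39.6 kcal/mol in the propyl member's case and -36.3 kcal/mol in the propanoyl member's: the propyl member is lower in reaction energy by 3.3 kcal/mol.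

The propanoyl member's reaction energy less the propyl member's equals the energy of an exchange on paper, in which the propanoyl member's reaction runs forwards and the propyl member's backwards.

As the level changes, the propyl member's reaction energy shifts by +1.4 kcal/mol, the propanoyl member's by +0.3 kcal/mol: the difference goes from +4.4 kcal/mol to +3.3 kcal/mol, a change of 1.1 kcal/mol.

The count for this class covers 315 pairs built from 253 reactions: this change of level shifts a reaction energy by 1.2 kcal/mol and the difference within a pair by 0.3 kcal/mol, median sizes; in eight pairs out of ten the difference changes by at most 0.6 kcal/mol; of 227 pairs with a lower member at M06-2X/def2-TZVP, that member is still the lower at ωB97M-V/def2-TZVP in 211, the other one in none, and the call is too close in 16; this pair is one of the pairs counted for the class.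

For one more pair from the class, no correction is applied: the difference at M06-2X/def2-TZVP is taken over at ωB97M-V/def2-TZVP, and eight times out of ten that misses by 0.6 kcal/mol or less; the lower member stays the lower in 211 of 227 pairs that can be ranked; a difference changes by 0.3 kcal/mol in the median, a reaction energy on its own shifts by 1.2 kcal/mol: at least twice as much; agreement between the two settings is counted; the accuracy of either level is a separate matter.

For this pair the rule is off by 1.1 kcal/mol, a miss outside the 0.6 kcal/mol that covers eight pairs in ten; at M06-2X/def2-TZVP as at ωB97M-V/def2-TZVP, the lower reaction energy belongs to the propyl member.

How often such an estimate holds was counted on some computed cases of the class; for further cases it may hold less often.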